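Start with the drawing: `FC(F)[C:5]#[N+:1][CH2-:2].C1CC[C:8](=[O:6])C1>>FC(F)[C:5]1=[N:1][CH2:2][O:6][C:8]12CCCC2`. On the left, C5 carries a difluoromethyl group and is triple-bonded to N1, which bears the formal plus charge. N1 is joined to C2, a methylene end with the formal minus charge. C8 is the carbonyl carbon of the ring ketone, double-bonded to O6, with a ring methylene group on each side.

On the right the formal charges are gone. Two bonds form: C5-C8 and C2-O6. C8-O6 drops to a single bond. C5 keeps the difluoromethyl group and is double-bonded to N1, and C8 now holds four single bonds. The product has two five-membered rings that share one carbon.

The step drawn here, read from left to right, is a 1,3-dipolar cycloaddition of a nitrile ylide to a carbonyl group.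

Open points for these notes: how high is the saddle point between the two ends? Does that height stay put when zero-point energy goes in? Which way does free energy take it, and does the standard state change it? Where does the step end? Every barrier below belongs to one and the same saddle point, so the kind of energy has to travel with each number.

The setting, unless another is named: electronic energy, ωB97M-V/def2-TZVP//B3LYP-D3(BJ)/def2-SVP, the gas phase, with a barrier measured from the complex of the two partners.

The calculation gives the step a barrier of 15.0 kcal/mol above the complex of the two partners, in electronic energy at ωB97M-V/def2-TZVP//B3LYP-D3(BJ)/def2-SVP in the gas phase. This is the bare number, and each further kind of energy starts from it.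

With zero-point energy, the step has a barrier of 15.5 kcal/mol above the complex of the two partners, in electronic energy with zero-point energy at ωB97M-V/def2-TZVP//B3LYP-D3(BJ)/def2-SVP in the gas phase. Going from electronic energy to electronic energy with zero-point energy at B3LYP-D3(BJ)/def2-SVP in the gas phase moves the barrier, counted from the complex of the two partners, by 0.5 kcal/mol: the two values count as about the same.

What is the enthalpy of activation? It is the heat taken up at constant pressure on the way to the saddle point. As enthalpy, the step comes to a barrier of 14.6 kcal/mol above the complex of the two partners, in enthalpy at ωB97M-V/def2-TZVP//B3LYP-D3(BJ)/def2-SVP in the gas phase. Going from electronic energy to enthalpy at B3LYP-D3(BJ)/def2-SVP in the gas phase moves the barrier, counted from the complex of the two partners, by 0.4 kcal/mol: the two values count as about the same.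

Two further choices come in now: the treatment of low modes and the standard state. With the harmonic treatment, the step has a barrier of 17.5 kcal/mol above the complex of the two partners, in free energy (harmonic, 1 atm) at ωB97M-V/def2-TZVP//B3LYP-D3(BJ)/def2-SVP in the gas phase. Going from electronic energy to free energy (harmonic, 1 atm) at B3LYP-D3(BJ)/def2-SVP in the gas phase raises the barrier, counted from the complex of the two partners, by 2.5 kcal/mol. Under the molar standard state, the harmonic treatment gives a barrier of 17.5 kcal/mol above the complex of the two partners, in free energy (harmonic, 1 M) at ωB97M-V/def2-TZVP//B3LYP-D3(BJ)/def2-SVP in the gas phase.

Low modes after Grimme are the other treatment. With them the step has a barrier of 16.8 kcal/mol above the complex of the two partners, in free energy (low modes after Grimme, 1 atm) at ωB97M-V/def2-TZVP//B3LYP-D3(BJ)/def2-SVP in the gas phase. Going from electronic energy to free energy (low modes after Grimme, 1 atm) at B3LYP-D3(BJ)/def2-SVP in the gas phase raises the barrier, counted from the complex of the two partners, by 1.8 kcal/mol. With the molar standard state as well, the step has a barrier of 16.8 kcal/mol above the complex of the two partners, in free energy (low modes after Grimme, 1 M) at ωB97M-V/def2-TZVP//B3LYP-D3(BJ)/def2-SVP in the gas phase.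

Now the other end of the path. The step has a -50.3 kcal/mol reaction energy between the minima at the two ends of the path, in electronic energy at ωB97M-V/def2-TZVP//B3LYP-D3(BJ)/def2-SVP in the gas phase. The path also has a -43.4 kcal/mol reaction energy between the minima at the two ends of the path, in electronic energy at B3LYP-D3(BJ)/def2-SVP in the gas phase.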